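Which bonds change in this step, and how high is its barrier?

Take the groups on the reacting atoms, as the reaction draws them: `CN(C)[CH2:8][CH2:5][Se@@:2](C)=[O:7]>>CN(C)[CH:8]=[CH2:5].C[Se:2][OH:7]`. The step drawn here, read from left to right, is a selenoxide syn elimination.

The reactant is an open chain of two carbons with a different group at each end. C8 is a methylene carbon: it bears the dimethylamino group through its nitrogen, it is joined to C5, and of its two hydrogens the one that moves is called H8. C5 is a methylene carbon as well, and it links C8 to the selenium atom Se2. Se2 bears three groups as drawn: C5, a methyl group, and the oxygen O7, which is joined to it by a double bond. The drawing also fixes the configuration at Se2, a stereocentre. The reactant has no ring, and no atom in it carries a formal charge as drawn.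

Now read along the reactant from H8: the chain runs through C8, C5 and Se2 to O7. The two ends of that chain are the atoms that become bonded. H8-O7 forms. H8-C8 breaks, and C5-Se2 breaks. C8-C5 rises to a double bond, and Se2-O7 drops to a single bond. The dimethylamino group and both methyl groups on its nitrogen stay as drawn, and so does the methyl group on Se2.

One molecule into two: the products are `[CH2:5]=[CH:8]N(C)C`, where C8 keeps the dimethylamino group and C5 is now a methylene end, and `C[Se:2][OH:7]`, where O7 now bears the former H8.

Gas phase, electronic energies, barriers from the reactant at its lowest located minimum; the geometries come from B3LYP-D3(BJ)/def2-SVP. This step's barrier reads 22.6 kcal/mol at B3LYP-D3(BJ)/def2-SVP and 24.7 kcal/mol at B3LYP-D3(BJ)/def2-TZVP, a move by +2.1 kcal/mol. In its class, 62 steps computed alike, the same change comes to +2.6 kcal/mol in the median and to between +1.8 kcal/mol and +3.2 kcal/mol in eight of ten: this step lies inside that span. A next step of this class computed alike: its barrier at B3LYP-D3(BJ)/def2-SVP plus the class's median, give or take 0.8 kcal/mol, is what to expect at B3LYP-D3(BJ)/def2-TZVP: it held in eight of ten or more of these steps. This step's own sum, 25.2 kcal/mol, misses its barrier at B3LYP-D3(BJ)/def2-TZVP by 0.5 kcal/mol: within the allowance; with nothing added the two barriers lie 2.1 kcal/mol apart; this step is one of the 62 steps counted.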